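`C[N+:7]([B-:2](F)(F)[CH2:4][C:6](c1ccccc1Cl)=[CH2:1])=[CH2:3]`

What happens to this reaction when the 3-cyanophenyl group on C6 is exchanged for a 2-chlorophenyl group?

Let us begin with the reaction as drawn, here for the 2-chlorophenyl member: `C[N+:7]([B-:2](F)(F)[CH2:4][C:6](c1ccccc1Cl)=[CH2:1])=[CH2:3]>>C[N:7]([B:2](F)F)[CH2:3][CH2:1][C:6](c1ccccc1Cl)=[CH2:4]`. N7 carries a double bond to the methylene carbon C3 and a single bond to B2. B2 holds two fluorines and the methylene carbon C4. C4 is joined to C6, and C6 is double-bonded to the methylene end C1. In this step C1-C3 forms and C4-B2 breaks. Meanwhile C1-C6 and C3-N7 drop to single bonds and C6-C4 rises to a double bond. Going round C1, C3, N7, B2, C4 and C6 counts a ring of six atoms.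

The aryl group sits on C6. C6 belongs to neither the bond that forms nor the bond that breaks, and it stands next to both C1 and C4. The other member differs in that group and in nothing else: `[CH2:1]=[C:6]([CH2:4][B-:2](F)(F)[N+:7](=[CH2:3])C)c1cccc(C#N)c1`. In the 2-chlorophenyl group the chlorine stands on the ring carbon adjacent to the one joined to C6, and in the 3-cyanophenyl group the cyano group stands one ring carbon further round.

So what does the exchange do to the barrier, and what do the two transition states look like? For the energies, unless something else is named, an energy here is an electronic energy at ωB97M-V/def2-TZVP on geometries from B3LYP-D3(BJ)/def2-SVP in the gas phase and a barrier is counted from the reactant at its lowest located minimum. The members are compared by their boat transition states, and the chair ones are left out. The calculation finds that going from the 3-cyanophenyl member to the 2-chlorophenyl member raises the barrier in electronic energy above the reactant at its lowest located minimum at ωB97M-V/def2-TZVP//B3LYP-D3(BJ)/def2-SVP in the gas phase by 1.6 kcal/mol, from 18.0 kcal/mol to 19.6 kcal/mol.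

To follow the bonds, note that by bond order is meant the Wiberg bond order in the IAO basis, at B3LYP-D3(BJ)/def2-SVP. How far has C1-C3 come at each transition state, how far has C4-B2 come, and how evenly do they change? In the computed structures, the two members are about the same in the mean share of their change in bond order that the two forming and breaking bonds have made, the share of its change in bond order that C1-C3 has made, the share of its change in bond order that C4-B2 has made and the synchronicity, all at the transition state.

Where does the step end? The products are `C=C(CCN(C)B(F)F)c1ccccc1Cl` for the 2-chlorophenyl member and `C=C(CCN(C)B(F)F)c1cccc(C#N)c1` for the 3-cyanophenyl member, and in the calculation the reaction energy in electronic energy between the reactant and the product, each at its lowest located minimum at ωB97M-V/def2-TZVP//B3LYP-D3(BJ)/def2-SVP in the gas phase for the 3-cyanophenyl member, -23.8 kcal/mol, and that for the 2-chlorophenyl member, -24.5 kcal/mol, are about the same.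

And what does each member show with the method used for the geometries?

The barrier in electronic energy above the reactant at its lowest located minimum at B3LYP-D3(BJ)/def2-SVP in the gas phase for the 2-chlorophenyl member, 15.1 kcal/mol, is higher than that for the 3-cyanophenyl member, 13.6 kcal/mol.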